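The ethyl member is `CC[c:6]1o[cH:3][cH:7][cH:8]1.[CH2:4]=[CH2:1]>>CC[C@:6]12O[C@H:3]([CH:7]=[CH:8]1)[CH2:1][CH2:4]2`, the phenyl member `c1ccc(-[c:6]2o[cH:3][cH:7][cH:8]2)cc1.[CH2:4]=[CH2:1]>>c1ccc([C@:6]23O[C@H:3]([CH:7]=[CH:8]2)[CH2:1][CH2:4]3)cc1`.

The two reactions drawn here belong to one class: read from left to right, each is a Diels-Alder reaction.

The single change between the two: the group on C6 is an ethyl group in the ethyl member and a phenyl ring in the phenyl member. Each member starts from a furan, a five-membered ring of one oxygen and four carbons, and the partner in each is ethene, with carbons C4 and C1. The furan carbons C6, C8, C7 and C3, read in that order, make up the diene, and ethene adds across its two ends. Two bonds form, C6-C4 and C3-C1, and no bond breaks outright. C4-C1 drops to a single bond, C6-C8 and C7-C3 each drop to a single bond, and C8-C7 rises to a double bond. The changed group sits directly on a reacting atom: C6 gains a bond and keeps its group and its ring oxygen, while C3, the other end of the diene, carries a hydrogen. Each product is a bridged bicycle with a new six-membered carbon ring, spanned by the oxygen between C6 and C3, and with the double bond at C8-C7. The ethyl or phenyl group stands on bridgehead C6.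

Both members' barriers are counted from the separated molecules; gaps of 1.0 kcal/mol or less are left uncalled; the numbers compared are electronic energies at B3LYP-D3(BJ)/def2-SVP; the energies in both media rest on the geometries optimised in the gas phase.

For the ethyl member the barrier in the gas phase is 19.5 kcal/mol, for the phenyl member it is 20.7 kcal/mol; the gap is 1.2 kcal/mol, and the lower barrier is the ethyl member's.

In a conductor-like polarizable continuum model of toluene the barrier is 20.0 kcal/mol for the ethyl member and 21.2 kcal/mol for the phenyl member: the ethyl member has the lower one, by 1.2 kcal/mol.

The ethyl member's barrier moves by +0.5 kcal/mol from the gas phase to the conductor-like model of toluene, the phenyl member's by +0.5 kcal/mol; the gap, the phenyl member's barrier less the ethyl member's, stays at +1.2 kcal/mol: no move, to the tenth.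

With 3,493 pairs of 3,736 reactions of this class counted, barriers move by 0.4 kcal/mol in the median, gaps by 0.2 kcal/mol, each taken without its sign; in eight of ten pairs the gap moves by 0.5 kcal/mol at most; counted over the 2,041 pairs whose gap is called in the gas phase: the same order in the conductor-like model of toluene in 1,891, the other order in none, too close to call in 150; this pair is among those counted.

Should a further pair of this class come up, the gap in the gas phase stands for the gap in the conductor-like model of toluene, give or take 0.5 kcal/mol in eight cases of ten; the barriers themselves move at least twice as far: 0.4 kcal/mol in the median against 0.2 kcal/mol; what is counted is how the change of medium carries through a pair, not the error of the continuum model.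

This pair's gap moves by 0.0 kcal/mol, within the 0.5 kcal/mol that eight of ten keep; the order of the two holds, with the ethyl member the lower in the gas phase as in the conductor-like model of toluene.

How often such an estimate holds was counted on some computed cases of the class; for further cases it may hold less often.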